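`O=[C:6]1[CH:4]=[C:1](c2ccccc2)[C@H:5]1Cl>>O=[C:6]=[CH:4]/[C:1](c1ccccc1)=[CH:5]/Cl`

`O=[C:6]1[CH:4]=[C:1](c2ccccc2)[C@H:5]1C1OCCO1>>O=[C:6]=[CH:4]/[C:1](c1ccccc1)=[CH:5]/C1OCCO1`

Read from left to right, both reactions drawn here are of one class: each is an electrocyclic ring opening of a cyclobutenone to a vinylketene.

The single change between the two structures is the group on C5: a chlorine atom in the chloro member, a 1,3-dioxolan-2-yl group in the 1,3-dioxolan-2-yl member. That second group is a saturated ring of five atoms, three of carbon and two of oxygen, attached through the carbon that stands between the two oxygen atoms. Each reactant is built on a ring of four carbon atoms, and this ring holds a ketone and one double bond. Going round it, C6 carries the carbonyl oxygen, C4 carries a hydrogen, C1 carries a phenyl group, and C5 carries a hydrogen and the varied group and is bonded back to C6. C4-C1 is the double bond of the ring.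

In both reactions C6-C5 breaks and the ring opens; no bond forms between atoms that were unbonded in the reactant. As drawn, C6-C4 rises to a double bond, C1-C5 rises to a double bond, and C4-C1 drops to a single bond. The varied group therefore sits directly on a reacting atom: C5 loses its bond to C6. Each product is an open chain, with the carbonyl oxygen double-bonded to C6, the phenyl group on C1, and the chlorine atom or the 1,3-dioxolan-2-yl group on C5 at the end of the chain.

Both members' barriers are counted from the reactant at its lowest located minimum; no lower barrier is named where the two lie within 1.0 kcal/mol; the numbers compared are electronic energies at B3LYP-D3(BJ)/def2-SVP; no structure is optimised anew in the solvent model: the geometries are the gas-phase ones.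

In the gas phase, the chloro member has a barrier of 23.4 kcal/mol and the 1,3-dioxolan-2-yl member one of 26.6 kcal/mol: the chloro member has the lower barrier, by 3.2 kcal/mol.

In a conductor-like polarizable continuum model of toluene the barrier is 24.6 kcal/mol for the chloro member and 27.3 kcal/mol for the 1,3-dioxolan-2-yl member: the two lie 2.7 kcal/mol apart, and the chloro member has the lower barrier.

The chloro member's barrier moves by +1.2 kcal/mol from the gas phase to the conductor-like model of toluene, the 1,3-dioxolan-2-yl member's by +0.7 kcal/mol: the gap (the 1,3-dioxolan-2-yl member's barrier less the chloro member's) goes from +3.2 kcal/mol to +2.7 kcal/mol and so moves by 0.5 kcal/mol.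

Over 350 counted pairs, made of 307 reactions of this class, a barrier's move has a median size of 0.8 kcal/mol, a gap's move one of 0.2 kcal/mol, and eight of ten gaps move by no more than 0.4 kcal/mol; the order that is called in the gas phase, in 237 pairs, stands in the conductor-like model of toluene in 224, is turned round in none and is too close to call in 13; the count takes in this pair too.

Should a further pair of this class come up, the gap in the conductor-like model of toluene is usually found within 0.4 kcal/mol of the gap in the gas phase; against a gap's 0.2 kcal/mol, a barrier's own median move is 0.8 kcal/mol: twice as much or more; none of these numbers says how accurate the continuum model is.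

Worked on this pair: a move of 0.5 kcal/mol, beyond the allowance of 0.4 kcal/mol; the chloro member has the lower barrier in the gas phase and in the conductor-like model of toluene alike: the order holds.

How often such an estimate holds was counted on some computed cases of the class; for further cases it may hold less often.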